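Let us start with what stands on the board: `COC(=O)[C:4]#[N+:3][N-:8]C.COC(=O)C[N:6]=[CH2:9]>>COC(=O)C[N:6]1[C:4](C(=O)OC)=[N:3][N:8](C)[CH2:9]1`. In the left-hand molecule C4 carries an ester group, N3 carries the formal positive charge and no substituent, and N8 carries the formal negative charge and a methyl group. In its partner, N6 bears a methylene group with a second ester group on it, while C9 is a plain methylene end with only hydrogens. As drawn, from left to right, this step is a 1,3-dipolar cycloaddition of a nitrile imine to an imine. Two bonds form, C4-N6 and N8-C9. N6-C9 drops to a single bond, and N3-C4 drops from a triple to a double bond. The atoms N6, C4, N3, N8 and C9 make up the five-membered ring of the product.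

What do we want to know? How high is the saddle point, and does that height stay one number once we change the kind of energy we quote? And where does the step lead?

Our convention comes first: the setting, unless another is named: electronic energy, ωB97M-V/def2-TZVP//B3LYP-D3(BJ)/def2-SVP, the gas phase, with a barrier measured from the separated molecules. On that footing the calculation gives a 3.3 kcal/mol barrier at ωB97M-V/def2-TZVP//B3LYP-D3(BJ)/def2-SVP in the gas phase, in electronic energy, above the separated molecules. Zero-point energy brings us to a 4.3 kcal/mol barrier at ωB97M-V/def2-TZVP//B3LYP-D3(BJ)/def2-SVP in the gas phase, in electronic energy with zero-point energy, above the separated molecules. Enthalpy is the next rung, with a 3.9 kcal/mol barrier at ωB97M-V/def2-TZVP//B3LYP-D3(BJ)/def2-SVP in the gas phase, in enthalpy, above the separated molecules. Free energy is the rung after that, where we write an 18.2 kcal/mol barrier at ωB97M-V/def2-TZVP//B3LYP-D3(BJ)/def2-SVP in the gas phase, in free energy (harmonic, 1 atm), above the separated molecules. Taken as a shift, the barrier, counted from the separated molecules, rises by 14.9 kcal/mol when free energy (harmonic, 1 atm) takes the place of electronic energy at B3LYP-D3(BJ)/def2-SVP in the gas phase. Now the low modes get their own treatment, and the saddle point stands at an 18.6 kcal/mol barrier at ωB97M-V/def2-TZVP//B3LYP-D3(BJ)/def2-SVP in the gas phase, in free energy (low modes after Grimme, 1 atm), above the separated molecules.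

One choice remains on our board. The standard state for dissolved molecules is the fixed concentration to which every free energy refers. Moving to that reference, the harmonic figure becomes a 16.3 kcal/mol barrier at ωB97M-V/def2-TZVP//B3LYP-D3(BJ)/def2-SVP in the gas phase, in free energy (harmonic, 1 M), above the separated molecules. The low-mode treatment gives a 16.7 kcal/mol barrier at ωB97M-V/def2-TZVP//B3LYP-D3(BJ)/def2-SVP in the gas phase, in free energy (low modes after Grimme, 1 M), above the separated molecules.

Now the end of the path. We find a reaction energy of -54.7 kcal/mol at ωB97M-V/def2-TZVP//B3LYP-D3(BJ)/def2-SVP in the gas phase, in electronic energy, between the minima at the two ends of the path. We also have a reaction energy of -49.1 kcal/mol at B3LYP-D3(BJ)/def2-SVP in the gas phase, in electronic energy, between the minima at the two ends of the path.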